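`C[C@:4]([N+](=O)[O-])([CH2:9][CH:1]=[CH2:3])[CH:8]=[CH2:2]`

A: Take the ring of six atoms in which the bonds change: C4, C9, C1, C3, C2, C8. The reactant is `C[C@:4]([N+](=O)[O-])([CH2:9][CH:1]=[CH2:3])[CH:8]=[CH2:2]`. C4 carries a methyl group, a nitro group, the allyl arm that starts at C9 and the vinyl arm that starts at C8.

B: And the product?

A: `C/[C:4]([N+](=O)[O-])=[CH:8]\[CH2:2][CH2:3][CH:1]=[CH2:9]`. Read the two side by side. C3-C2 forms between the two terminal methylene carbons. C9-C4 breaks. C1-C9 rises to a double bond, and C4-C8 rises to a double bond. C3-C1 drops to a single bond, and C8-C2 drops to a single bond. The nitro group and the methyl group stay on C4, which ends as an alkene carbon.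

B: Six bonds around one ring, then. What shape does the ring of reacting atoms take at the saddle point?

A: A boat, in the calculation.

B: Then my questions. Do C9-C4 and C3-C2 change together or one after the other? Where on the path does the transition state lie? How high is the climb?

A: Two conventions before any number. For the bonds, bond orders are Wiberg bond orders in the IAO basis. For the energies, unless something else is named, an energy here is an electronic energy at B3LYP-D3(BJ)/def2-SVP in the gas phase, and a barrier is counted from the minimum at the reactant end of the path.

B: Fine. Walk me along the path from the reactant end. I want to look at the two sigma bonds side by side, near the top.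

A: Near the top, at 49% of the stretch of the path in which the bonds change the electronic energy at B3LYP-D3(BJ)/def2-SVP in the gas phase is 35.8 kcal/mol above the minimum at the reactant end of the path, with C3-C2 at 2.33 Å (bond order 0.32), C9-C4 at 2.29 Å (0.34).

B: Is that the saddle point itself?

A: It stands right beside it: the transition state comes at 51% of the stretch of the path in which the bonds change.

B: And judged by the bonds?

A: Judged by how far the bond changes have come, the transition state is central.

B: Does the path pause anywhere on the way, with an intermediate?

A: The path runs in one stage.

B: Now go past the top, toward the product end. Look again at the same two bonds, the one that was holding C4 to the allyl arm and the one that joins the two methylene ends.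

A: Further on, at 75% of the stretch of the path in which the bonds change the electronic energy at B3LYP-D3(BJ)/def2-SVP in the gas phase is 28.9 kcal/mol above the minimum at the reactant end of the path, with C3-C2 at 2.02 Å (bond order 0.68), C9-C4 at 2.53 Å (0.10).

B: Now the height. What does the climb from the reactant minimum cost?

A: The path's own top corresponds to a barrier in electronic energy above the minimum at the reactant end of the path at B3LYP-D3(BJ)/def2-SVP in the gas phase that comes to 35.8 kcal/mol.

B: And with a second functional on the same geometries?

A: That single-point evaluation yields a barrier in electronic energy above the minimum at the reactant end of the path at ωB97M-V/def2-TZVP//B3LYP-D3(BJ)/def2-SVP in the gas phase that comes to 45.1 kcal/mol.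

B: That leaves my question on the sequence of the two sigma bonds.

A: Here is the computed answer: along the path C9-C4 changes before C3-C2.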